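Which bonds have to be made and broken in `[CH:6]#[N+:1][CH2-:5].COc1ccc(C[C:2]#[CH:9])cc1>>COc1ccc(C[C:2]2=[CH:9][CH2:5][N:1]=[CH:6]2)cc1`? As drawn, from left to right, this step is a 1,3-dipolar cycloaddition of a nitrile ylide to an alkyne. You make two new bonds, C6-C2 and C5-C9, and as drawn no bond breaks. What is the ylide made of? It is a chain of three atoms, C6, N1 and C5. C6 carries one hydrogen and a triple bond to N1; N1 bears the formal positive charge and a single bond to C5; C5 is a methylene carbon with the formal negative charge. And the alkyne? C2 and C9 share a triple bond, and C9 carries one hydrogen. C2 carries a methylene group that links it to a benzene ring, and that ring has a methoxy group opposite the link. What do the new bonds make? C6 joins C2 and C5 joins C9, and this closes a ring of five atoms: C2, C9, C5, N1 and C6. In that ring C2-C9 is drawn as a double bond, and the nitrogen has its double bond to C6. The product carries no formal charges.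

The structures are the gas-phase ones throughout, and a solvent model is laid on them in single-point calculations; every barrier is taken from the separated molecules; every barrier here is an electronic energy at B3LYP-D3(BJ)/def2-SVP. This step's barrier stands at 6.1 kcal/mol in the gas phase and at 8.7 kcal/mol in a conductor-like polarizable continuum model of acetonitrile, and the shift is +2.6 kcal/mol. With 305 steps of this class counted, a median shift of +1.8 kcal/mol is found, and a span of +1.1 kcal/mol to +2.6 kcal/mol for eight of ten; this step belongs to those counted and lies at the upper edge of that span. For a further step that belongs to this class, to get the barrier in the conductor-like model of acetonitrile, add 1.8 kcal/mol to the one in the gas phase, the margin being 0.8 kcal/mol (so far does the span reach from its median); the margin takes up the spread of the shift: how near a continuum model comes to a real solvent is another matter. For the step at hand, 6.1 kcal/mol plus 1.8 kcal/mol gives 7.9 kcal/mol, while the conductor-like model of acetonitrile gives 8.7 kcal/mol, so that 0.8 kcal/mol lies between the two, inside the margin; without the 1.8 kcal/mol of the rule the gap is 2.6 kcal/mol.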